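In `C[C:7](=O)[O:9]/[CH:3]=[CH:2]\[C:4](c1c(F)c(F)c(F)c(F)c1F)=[O:6]>>C[C:7](=O)[O:6]/[C:4](c1c(F)c(F)c(F)c(F)c1F)=[CH:2]\[CH:3]=[O:9]`, the groups at the reacting atoms can be read off directly: an acetoxy group sits on C3 through O9, and a pentafluorobenzoyl group sits on C2 through its carbonyl carbon C4. The step drawn here, read from left to right, is a 1,5-shift of an acyl group between the two oxygens of an enol ester of a 1,3-dicarbonyl compound.

The reactant is one neutral molecule with no formal charge on any atom. C3 and C2 each carry one hydrogen and are joined by a double bond, across which O9 and C4 stand cis as drawn. O9 is bonded to C3 and to the acetyl carbon C7, which also bears a methyl group and a doubly bonded oxygen without a label. C4 bears the doubly bonded oxygen O6, the carbon C2 and the aryl group. This aryl group is a six-membered carbon ring with fluorine on five of its carbons; the sixth carbon is the point of attachment. Along the chain O9, C3, C2, C4, O6 the drawn bonds run single, double, single, double. O9 at one end of this chain holds C7, and O6 at the other end is bonded to C4 alone.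

One bond forms and one breaks: O6-C7 forms and O9-C7 breaks. Four further bonds of the chain change their order: C4-C2 rises to a double bond, C3-O9 rises to a double bond, O6-C4 drops to a single bond, and C2-C3 drops to a single bond. The methyl group and the unlabelled oxygen on C7 take part in none of these changes, and the aryl group remains on C4. New in the product are an acetate ester at O6, with C4 now bearing O6, the aryl group and a double bond to C2, and an aldehyde group, with C3 now bearing its hydrogen and the doubly bonded O9; O6 and C3 stand cis across the new double bond.

Both barriers count from the reactant at its lowest located minimum, at B3LYP-D3(BJ)/def2-SVP, with geometries and harmonic frequencies of that level, as an ideal gas at 298.15 K and 1 atm; in this class one molecule passes through the saddle point. A Gibbs free energy of activation adds to the electronic barrier the changes in zero-point energy, thermal enthalpy and, times minus the temperature, entropy. The barrier goes from 17.0 kcal/mol in electronic energy to 17.2 kcal/mol in free energy: by +0.2 kcal/mol. By itself the entropy term is +1.5 kcal/mol: on one molecule's way to the saddle point, translation and nearly all rotation stay as they were. 213 reactions of the class are counted: their median correction is +0.7 kcal/mol, and four of five run from -0.2 kcal/mol to +1.6 kcal/mol; here it lies inside that range. Among these reactions a correction of +0.7 kcal/mol brought the electronic barrier to the one in free energy, within a margin of 0.9 kcal/mol, in at least four cases in five. Here: 17.0 kcal/mol plus 0.7 kcal/mol makes 17.7 kcal/mol, against 17.2 kcal/mol computed: 0.5 kcal/mol apart, inside the margin.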